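`Fc1ccc([N:3]=[N+:6]=[N-:9])cc1.CC(C)[C:2]#[C:5]C>>CC(C)[c:2]1[n:9][n:6][n:3](-c2ccc(F)cc2)[c:5]1C`

`Fc1ccc([N:3]=[N+:6]=[N-:9])cc1.COC(=O)C[C:2]#[C:5]C>>COC(=O)C[c:2]1[n:9][n:6][n:3](-c2ccc(F)cc2)[c:5]1C`

The pair shown is made of two reactions of a single class: each time, from left to right as drawn, a 1,3-dipolar cycloaddition of an azide to an alkyne.

The isopropyl member and the (methoxycarbonyl)methyl member share the same azide, a fluorophenyl azide with the nitrogen chain N3, N6, N9, where N3 carries the aryl ring. Each also has an alkyne with a methyl group on C5. The left-hand side of each reaction holds two separate molecules, the azide and the alkyne, with C5 and C2 joined by a triple bond. The right-hand side of each holds one molecule, a triazole, with a five-membered ring made of C2, N9, N6, N3 and C5. The right-hand side has two new bonds, the same in both members: N3-C5 forms and N9-C2 forms. The triple bond between C5 and C2 is gone, and those two carbons are now neighbours in the ring. The open azide chain is gone too, and its three nitrogens are now ring atoms.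

The one group that is changed stands on C2. In the isopropyl member it is an isopropyl group, joined to C2 through its central carbon. In the (methoxycarbonyl)methyl member it is a (methoxycarbonyl)methyl group, joined to C2 through its methylene carbon, with the ester group one atom further off. On the left-hand side the group stands on an alkyne carbon. On the right-hand side it stands on a ring carbon bonded to N9 and C5, so on both sides it sits directly on an atom whose bonds change.

A reaction energy is, for both members, the difference between the separate, relaxed molecules of the two sides, left-hand side subtracted from right-hand side; a difference of 1.0 kcal/mol or less is too close to call; above that, the lower reaction energy is the more negative or less positive one; at neither level is a structure relaxed again: reactants and products stand as optimised at B3LYP-D3(BJ)/def2-SVP; the reaction energies compared are electronic ones, for the gas phase.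

At B3LYP-D3(BJ)/def2-SVP the isopropyl member shows a reaction energy of -69.4 kcal/mol, the (methoxycarbonyl)methyl member one of -72.3 kcal/mol, so that the (methoxycarbonyl)methyl member lies 2.9 kcal/mol lower.

Taken at ωB97M-V/def2-TZVP, the reaction energy is -70.7 kcal/mol in the isopropyl member's case and -73.6 kcal/mol in the (methoxycarbonyl)methyl member's; the (methoxycarbonyl)methyl member's reaction energy is the lower of the two, by 2.9 kcal/mol.

On paper, the (methoxycarbonyl)methyl member's reaction forwards and the isopropyl member's backwards add up to an exchange, whose energy is the (methoxycarbonyl)methyl member's reaction energy less the isopropyl member's.

The shifts from B3LYP-D3(BJ)/def2-SVP to ωB97M-V/def2-TZVP are -1.3 kcal/mol (the isopropyl member) and -1.3 kcal/mol (the (methoxycarbonyl)methyl member); the difference is -2.9 kcal/mol both times: unchanged to the tenth.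

The count for this class covers 697 pairs built from 504 reactions: signs aside, the median is 0.6 kcal/mol for a reaction energy's shift and 0.4 kcal/mol for a difference's change, and 0.8 kcal/mol bounds the change in eight pairs out of ten; a lower member can be named at B3LYP-D3(BJ)/def2-SVP in 438 pairs: at ωB97M-V/def2-TZVP the same member is lower in 398, the other in none, and the call is too close in 40; the pairs counted for the class include this pair.

If a further pair from the class is to be judged, carry the difference at B3LYP-D3(BJ)/def2-SVP over unchanged; eight times out of ten the difference at ωB97M-V/def2-TZVP lies within 0.8 kcal/mol of that; in 398 of the 438 ranked pairs the lower member stays the same; one reaction energy alone shifts by 0.6 kcal/mol in the median, more than the 0.4 kcal/mol of a difference but short of double; the counts compare one setting with the other and give no verdict on either level.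

The rule holds exactly here: the difference is the same to the tenth at both settings; at B3LYP-D3(BJ)/def2-SVP as at ωB97M-V/def2-TZVP, the lower reaction energy belongs to the (methoxycarbonyl)methyl member.

How often such an estimate holds was counted on some computed cases of the class; for further cases it may hold less often.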